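In `CN=[C:6]=[N:5]COC.[O:2]=[CH:7][OH:4]>>C/N=[C:6](/[NH:5]COC)[O:2][CH:7]=[O:4]`, a methoxymethyl group sits on N5, with its methylene carbon bonded directly to that nitrogen, while a methyl group sits on the other nitrogen next to C6. The step drawn here, read from left to right, is an addition of a carboxylic acid to a carbodiimide over a ring of six, giving the O-acylisourea.

The left side holds two molecules. The first, `CN=[C:6]=[N:5]COC`, is the carbodiimide, in which C6 stands between the two nitrogens and has a double bond to each of them. The second, `[O:2]=[CH:7][OH:4]`, is formic acid: C7 carries one hydrogen, a double bond to O2 and a single bond to O4, and O4 carries H4. The right side holds one molecule, the O-acylisourea `C/N=[C:6](/[NH:5]COC)[O:2][CH:7]=[O:4]`. Its C6 has a double bond to the methyl-bearing nitrogen and single bonds to N5 and O2. Two new bonds appear on the product side: C6-O2 forms, and N5-H4 forms. O4-H4 breaks, and H4 passes from O4 to N5, which then carries the former H4 and the methoxymethyl group. N5-C6 drops to a single bond. O2-C7 also drops to a single bond, and C7-O4 rises to a double bond. O2 now links C6 to C7, and C7, with its hydrogen and O4, is a formyl group on that oxygen.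

By reaction energy is meant the difference between the separate, relaxed molecules of the two sides; the two levels differ in how the energy is computed, not in the structures: the geometries are those of B3LYP-D3(BJ)/def2-SVP; all energies are electronic energies in the gas phase. For this step the calculation gives a reaction energy of -21.2 kcal/mol at B3LYP-D3(BJ)/def2-SVP and of -14.2 kcal/mol at B3LYP-D3(BJ)/def2-TZVP; the shift is +7.0 kcal/mol. Over 71 counted steps of this class, the same change of level shifts the reaction energy by +6.5 kcal/mol in the median, by +6.1 kcal/mol to +7.3 kcal/mol in eight of ten; this step is not among those counted; it lies inside that span. For a further step of this class, its reaction energy at B3LYP-D3(BJ)/def2-SVP plus 6.5 kcal/mol stands for the one at B3LYP-D3(BJ)/def2-TZVP, with a margin of 0.8 kcal/mol, that span's farthest reach from its median; such a margin covers the move from one level to the other and says nothing of the error left at the second. For this step the rule yields -21.2 kcal/mol plus 6.5 kcal/mol, that is -14.7 kcal/mol, where B3LYP-D3(BJ)/def2-TZVP gives -14.2 kcal/mol, a gap of 0.5 kcal/mol, inside the margin; the rule aside, 7.0 kcal/mol separates the value at B3LYP-D3(BJ)/def2-SVP from the value at B3LYP-D3(BJ)/def2-TZVP.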